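`C/[CH:4]=[C:6](/C)N.[H]/N=[CH:1]\[NH:7]C`

What does this step do to its atoms, and what margin do I keep when I carry its barrier over to a further step of the same sort?

Start with the ring in which the bonds change: at the saddle point the reacting atoms C1, C6, C4 and N7 make a ring of four atoms, in the reaction drawn as `C/[CH:4]=[C:6](/C)N.[H]/N=[CH:1]\[NH:7]C>>[H]/N=[CH:1]\[C@:6](C)(N)[C@H:4](C)[NH:7]C`. The class of this step gathers steps that start from two molecules, drawn from a public data set and recomputed at one level, in each of which, as here, a carbon-carbon bond forms, a carbon-nitrogen bond forms, a carbon-nitrogen bond breaks and a carbon-carbon double bond becomes a single bond. The class takes in which changing bonds share an atom and leaves out all else in a structure; in size the members go up to 10 non-hydrogen atoms.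

Take the two molecules one at a time. The enamine `C/[CH:4]=[C:6](/C)N` has its double bond between C6 and C4. C6 carries a methyl group and an amino group, C4 carries a hydrogen and a methyl group, and the two methyl groups are drawn trans across the double bond. The formamidine `[H]/N=[CH:1]\[NH:7]C` has C1 carrying a hydrogen, a double bond to an imine nitrogen, and a single bond to N7. N7 carries a hydrogen and a methyl group.

Four bonds change among the labelled atoms. C1-C6 forms and N7-C4 forms, N7-C1 breaks, and C6-C4 drops to a single bond. In `[H]/N=[CH:1]\[C@:6](C)(N)[C@H:4](C)[NH:7]C` the two carbons of the former double bond stand between C1 and N7, in an open chain. C1 keeps its imine nitrogen and now bears C6, while C6 bears no hydrogen, and both C6 and C4 are drawn as stereocentres.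

The two barriers are taken from the separated molecules; one level serves throughout, B3LYP-D3(BJ)/def2-SVP in the gas phase, for geometries and harmonic frequencies too; in this class two molecules meet at the saddle point. Vibrations keep half a quantum each even at absolute zero: the zero-point energy; its change on the way to the saddle point goes into the barrier. This step's barrier: 63.8 kcal/mol in electronic energy, 65.0 kcal/mol with zero-point energy; the correction is +1.2 kcal/mol. Over 210 counted steps of the class: a median correction of +1.1 kcal/mol, +0.3 kcal/mol to +1.9 kcal/mol for four in five; this step's correction lies inside that range. The rule to carry over: electronic barrier plus 1.1 kcal/mol gives the barrier with zero-point energy, within 0.8 kcal/mol for at least four in five counted steps. For this step the sum is 64.9 kcal/mol, the computed barrier 65.0 kcal/mol: a gap of 0.1 kcal/mol, inside the margin.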